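The ring of atoms in which the bonds change has four members at the saddle point of this step: `C[C:9](C)(C)[N:7](O)[C:2](N)=[O:4]>>C[C:9](C)(C)[O:4]/[C:2](N)=[N:7]/O`. A carbon-oxygen bond forms, a carbon-nitrogen bond breaks, a carbon-nitrogen single bond becomes a double bond and a carbon-oxygen double bond becomes a single bond: this pattern the step shares with the other members of its class, steps that start from one molecule, all from two public data sets, all recomputed at one level. For the class it counts which bonds change and which of them share an atom, nothing else in the molecule; no member has more than 10 non-hydrogen atoms.

Which four atoms make up that ring at the saddle point? They are C9, N7, C2 and O4, and it closes between O4 and C9, the one pair of neighbours in it that the reactant leaves unbonded.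

What is the reactant? It is a substituted urea. Its carbonyl carbon C2 holds O4 by a double bond and carries an amino group and N7. N7 has three substituents: C2, a hydroxyl group and C9, the central carbon of a tert-butyl group, which bears three methyl groups.

Which bonds change between these atoms? C9-N7 breaks and C9-O4 forms, in the same step. N7-C2 rises to a double bond, and C2-O4 drops to a single bond.

What is new in the product? O4 is now a two-connected oxygen bridging C2 and the tert-butyl carbon C9. N7 now bears only C2, by its double bond, and the hydroxyl group.

The two barriers told here count from the minimum at the reactant end of the path; in this class one molecule passes through the saddle point; all at B3LYP-D3(BJ)/def2-SVP in the gas phase, the geometries and harmonic frequencies too. Vibrations keep half a quantum each even at absolute zero: the zero-point energy; its change on the way to the saddle point goes into the barrier. With zero-point energy the barrier of this step reads 63.3 kcal/mol, in electronic energy 66.1 kcal/mol: they differ by the correction, -2.8 kcal/mol. 111 of this class's steps give a median correction of -2.5 kcal/mol; their middle four fifths span -2.8 kcal/mol to -1.6 kcal/mol; the step told here lies at the lower end of that range. For a further step of the class: its electronic barrier less 2.5 kcal/mol, margin 0.9 kcal/mol: enough in at least four of five counted steps. On this step the rule predicts 63.6 kcal/mol, the calculation finds 63.3 kcal/mol, 0.3 kcal/mol away, inside the margin.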